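`Cl/[CH:1]=[CH:7]/[CH:6]=[CH2:2].O=C/[CH:9]=[CH:3]/c1ccco1`

Take the two drawings in front of you. The diene `[CH2:2]=[CH:6]/[CH:7]=[CH:1]/Cl` carries a chlorine on C1, and its other end, C2, is a methylene end. Each dienophile has an aldehyde group on C9, and its partner atom C3 carries the group that varies: a 2-furyl ring in `O=C/[CH:9]=[CH:3]/c1ccco1`, a trifluoromethyl group in `O=C/[CH:9]=[CH:3]/C(F)(F)F`. Nothing else differs between the two reactions. Which bonds must form? C2-C9 and C1-C3, so a six-membered ring closes in the product. The varied group therefore sits directly on an atom that gains a bond, and that new bond joins C3 to the chlorine-bearing C1.

What might you expect from these structures alone? The forecaster reasoned that the trifluoromethyl group would pull electron density out of the alkene and add to the pull of the aldehyde. It reasoned that this dienophile would be the better electron acceptor toward the diene. The forecaster expected the 2-furyl ring to donate into the alkene and partly cancel the aldehyde's effect. It reasoned that conjugation between ring and alkene would stabilise the starting molecule and would be lost at the transition state. The forecaster expected the trifluoromethyl member to have the lower barrier, and it guessed a definite size for the gap.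

What follows is electronic energy at ωB97M-V/def2-TZVP on geometries from B3LYP-D3(BJ)/def2-SVP in the gas phase wherever nothing else is named, with each barrier counted from the separated molecules. Start with the direction: the blind forecast that the trifluoromethyl member would have the lower barrier holds: the barrier in electronic energy above the separated molecules at ωB97M-V/def2-TZVP//B3LYP-D3(BJ)/def2-SVP in the gas phase for the 2-furyl member, 18.3 kcal/mol, is higher than that for the trifluoromethyl member, 16.3 kcal/mol. The blind forecast of 3.0 kcal/mol for the gap by which the trifluoromethyl member would lie below the other, both barriers taken in electronic energy above the separated molecules at ωB97M-V/def2-TZVP//B3LYP-D3(BJ)/def2-SVP in the gas phase, came out 1.0 kcal/mol too large, which counts as a hit. How far apart do the two barriers stand? The barrier in electronic energy above the separated molecules at ωB97M-V/def2-TZVP//B3LYP-D3(BJ)/def2-SVP in the gas phase of the 2-furyl member lies 2.0 kcal/mol above that of the trifluoromethyl member.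

Now look inside each transition state. The varied group stands on C3. The bond to ask about now is C1-C3. C1-C3 at the transition state of the 2-furyl member, 2.26 Å, is longer than that bond at the transition state of the trifluoromethyl member, 2.21 Å. Turn to the aldehyde end, where C2-C9 closes. C2-C9 at the transition state of the trifluoromethyl member, 2.31 Å, is longer than that bond at the transition state of the 2-furyl member, 2.17 Å. Next, read each member on its own. C1-C3 at the transition state of the trifluoromethyl member, 2.21 Å, is shorter than C2-C9, 2.31 Å. C2-C9 at the transition state of the 2-furyl member, 2.17 Å, is shorter than C1-C3, 2.26 Å.

What about the change in the bonds themselves? By bond order is meant the Wiberg bond order in the IAO basis, at B3LYP-D3(BJ)/def2-SVP. On that scale, C2-C9 and C1-C3 are about equally far along at the transition state of the 2-furyl member. And the two forming bonds on average? The mean share of their change in bond order that the two forming bonds have made at the transition state of the trifluoromethyl member, 33%, and that at the transition state of the 2-furyl member, 38%, are about the same. How evenly do they change? The synchronicity at the transition state of the trifluoromethyl member, 0.88, is smaller than that at the transition state of the 2-furyl member, 0.95. Where on the path do the saddle points stand? The transition state is early in both members. And where does the step end? The reaction energy in electronic energy between the separate, relaxed molecules of the two sides at ωB97M-V/def2-TZVP//B3LYP-D3(BJ)/def2-SVP in the gas phase for the 2-furyl member, -40.9 kcal/mol, is higher than that for the trifluoromethyl member, -46.3 kcal/mol.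

Does the C2-C9 distance at the transition state go along with the barrier here?

In this pair the lower barrier in electronic energy above the separated molecules at ωB97M-V/def2-TZVP//B3LYP-D3(BJ)/def2-SVP in the gas phase goes with the longer C2-C9 distance at the transition state.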